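`CC(C)[C:2]([C:9]1=[C:8]([CH3:3])CCC1)=[O:1]>>CC(C)/[C:2](=[C:9]1\CCC[C:8]1=[CH2:3])[OH:1]`

`Clc1ccc([C:2]([C:9]2=[C:8]([CH3:3])CCC2)=[O:1])cc1>>Clc1ccc(/[C:2](=[C:9]2\CCC[C:8]2=[CH2:3])[OH:1])cc1`

Read from left to right, both reactions drawn here are of one class: each is a [1,5] sigmatropic shift of hydrogen from a methyl group, cis to the carbonyl group, to the oxygen of an enone or enal, giving a dienol.

The isopropyl member and the 4-chlorophenyl member share the same ring and the same set of reacting atoms. Each reactant is a ketone whose carbonyl carbon is attached to an alkene carbon of a five-membered carbocyclic ring. The ring double bond joins C8 and C9: C9 bears the carbonyl carbon C2 with its oxygen O1, and C8 bears the methyl carbon C3, which holds H3. In both reactions one bond breaks, H3-C3, and one forms, H3-O1. Along the chain of carbons, C3-C8 rises to a double bond, C8-C9 drops to a single bond, C9-C2 rises to a double bond and C2-O1 drops to a single bond.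

The one group that differs stands on C2. In the isopropyl member it is an isopropyl group, bonded through its central carbon; in the 4-chlorophenyl member it is a benzene ring bonded through one ring carbon, with a chlorine atom on the ring carbon opposite. C2 belongs to neither the bond that forms nor the bond that breaks, but it is bonded to O1, the atom that receives H3, and the varied group therefore sits next to that atom. Each product has an exocyclic methylene at C8 and, at C9, the exocyclic carbon C2, which bears a hydroxyl group and the varied group.

Each structure is the one optimised at B3LYP-D3(BJ)/def2-SVP, whatever the level of its energy; for either member a barrier is the height above the reactant at its lowest located minimum; no lower barrier is named where the two lie within 1.0 kcal/mol; the barriers are given in electronic energy, in the gas phase.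

The isopropyl member comes to a barrier of 29.5 kcal/mol at B3LYP/def2-SVP, the 4-chlorophenyl member to one of 28.0 kcal/mol; between the two lies a gap of 1.5 kcal/mol, the 4-chlorophenyl member being the lower.

The barriers at B3LYP-D3(BJ)/def2-SVP are 29.2 kcal/mol for the isopropyl member and 28.2 kcal/mol for the 4-chlorophenyl member, a gap of 1.0 kcal/mol: too close to call.

The change from B3LYP/def2-SVP to B3LYP-D3(BJ)/def2-SVP moves the isopropyl member's barrier by -0.3 kcal/mol and the 4-chlorophenyl member's by +0.2 kcal/mol; the gap, the 4-chlorophenyl member's barrier less the isopropyl member's, goes from -1.5 kcal/mol to -1.0 kcal/mol: a move of 0.5 kcal/mol.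

Over 93 counted pairs, made of 86 reactions of this class, a single barrier moves by a median of 0.3 kcal/mol, the gap of a pair by a median of 0.2 kcal/mol, signs left aside; eight of ten gaps stay within 0.3 kcal/mol; among the 40 pairs with a called gap at B3LYP/def2-SVP the order is the same at B3LYP-D3(BJ)/def2-SVP for 31, the other way round for none and too close to call for 9; the count takes in this pair too.

Should a further pair of this class come up, the gap at B3LYP/def2-SVP stands for the gap at B3LYP-D3(BJ)/def2-SVP, give or take 0.3 kcal/mol in eight cases of ten; the barriers themselves move somewhat further: 0.3 kcal/mol in the median against 0.2 kcal/mol, less than twice as far; what is counted is what the change of level does to a pair's gap, not the error of either level.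

The gap of this pair moves by 0.5 kcal/mol, which lies beyond the 0.3 kcal/mol that covers eight cases of ten; the 4-chlorophenyl member has the lower barrier at B3LYP/def2-SVP; at B3LYP-D3(BJ)/def2-SVP the two are too close to call.

How often such an estimate holds was counted on some computed cases of the class; for further cases it may hold less often.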